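We put up the drawing `[H]/[O+:3]=[C-:11]\[OH:4].[H]/N=C(\N)[C:14]#[CH:13]>>[H]/N=C(\N)[C:14](=[CH2:13])[C:11](=[O:4])[OH:3]`, our first reaction, and beside it the drawing `C[CH-:8][NH+:5]=[CH2:12].C=[C-:1][CH:10]=[NH2+]>>C=[C:1]1[CH:10](N)[CH2:12][NH:5][CH:8]1C`, our second reaction. When a carbon bearing two oxygens, each with its hydrogen, adds to the alkyne of an amidine, and when charged carbon-nitrogen chains close a five-membered nitrogen ring, which of the two has the higher barrier, and how far does the gap between them move on the way from the electronic energy to the free energy?

Let us read the first reaction from the left, atom by atom. We begin with `[H]/[O+:3]=[C-:11]\[OH:4]`, a single carbon, C11, with the oxygens O3 and O4 on it. C11 is drawn with a formal minus. O3 is drawn with a formal plus, a hydrogen and a double bond to C11. O4 has a single bond to C11 and carries the hydrogen H4. Beside it stands `[H]/N=C(\N)[C:14]#[CH:13]`, an amidine: a central carbon with an imine nitrogen and an amino group. That central carbon also bears an ethynyl group, in which C14 is the inner carbon and C13 the terminal one, joined by a triple bond.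

Now we mark what changes. C11-C14 forms, and this ties the one-carbon unit to the inner alkyne carbon. C13-H4 forms at the terminal carbon, and O4-H4 breaks, so H4 ends on carbon. C11-O3 drops to a single bond, C11-O4 rises to a double bond, and C14-C13 drops to a double bond. To the right of the arrow stands `[H]/N=C(\N)[C:14](=[CH2:13])[C:11](=[O:4])[OH:3]`. Here C11 is the carbon of a carboxylic acid group, with O4 as its carbonyl oxygen and O3 as its hydroxy oxygen. C13 is a terminal methylene end, and C14 carries that methylene, the acid group and the amidine carbon. The acid group and the alkene are new, the alkyne is gone, and the drawing has lost its formal charges. In the calculation, five of the six named atoms form a ring at the saddle point, and a bond that changes lies outside it.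

We move across the board to the second reaction. In `C[CH-:8][NH+:5]=[CH2:12]` the chain runs from a methyl group to C8, which bears a formal minus, and on to N5, which bears a formal plus and a hydrogen. It ends in the methylene carbon C12, doubly bonded to N5. Next to it, `C=[C-:1][CH:10]=[NH2+]` is a short chain as well: a terminal methylene on C1, which bears a formal minus, then C10, doubly bonded to a nitrogen with a formal plus. C8-C1 forms and C10-C12 forms, so a ring closes. C12-N5 drops to a single bond, and so does the double bond from C10 to its nitrogen. C8-N5 and C10-C1 are drawn single on both sides of the arrow. The drawing on the right, `C=[C:1]1[CH:10](N)[CH2:12][NH:5][CH:8]1C`, is a five-membered ring of C1, C10, C12, N5 and C8. C1 carries a methylene outside the ring, C10 an amino group, N5 a hydrogen and C8 the methyl group. Every formal charge of the left side is gone. At the saddle point the reacting atoms form a ring of five atoms.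

Now we hold the two drawings against each other. Each reaction makes new carbon-carbon bonding, each ends with its formal charges gone, and in each two bonds form. They part in plenty of ways: oxygen and an alkyne appear only in the first reaction, a bond breaks outright only in the first reaction, and a new ring appears only in the second reaction.

Side by side on the board, one or more of the bonds that form or break in the first reaction end at a hydrogen atom, in the second reaction none does; both start from two molecules and end as one; the two are paired because their electronic barriers lie within 5.0 kcal/mol, their heavy atoms within three, they share no molecule and are not of one class. Hydrogens in the alkyne drawing sit on O3, O4, C13 and the two amidine nitrogens; in the ring-closing drawing they sit on carbons and on nitrogens. The level is ωB97M-V/def2-TZVP on geometries from B3LYP-D3(BJ)/def2-SVP in the gas phase throughout; each barrier is counted from the separated molecules. Temperature 298.15 K; zero-point and thermal terms from a frequency calculation at B3LYP-D3(BJ)/def2-SVP. The barrier of the first reaction, kind by kind, in kcal/mol: 10.4 (electronic energy), 9.4 (with zero-point energy), 8.8 (enthalpy), 20.9 (free energy, harmonic, 1 atm), 19.6 (free energy, low modes after Grimme, 1 M). The barrier of the second reaction, kind by kind, in kcal/mol: 6.2 (electronic energy), 7.4 (with zero-point energy), 6.8 (enthalpy), 19.5 (free energy, harmonic, 1 atm), 17.9 (free energy, low modes after Grimme, 1 M). At 298.15 K a move of the standard state from 1 atm to 1 M takes 1.9 kcal/mol (RT ln 24.46) off both free-energy barriers: two molecules become one saddle point in each reaction. What is left of the last step once the standard state is set aside, +0.6 in the first reaction and +0.3 kcal/mol in the second, is the low modes' treatment after Grimme. In electronic energy the first reaction's barrier is the higher by 4.2 kcal/mol, in free energy (low modes after Grimme, 1 M) by 1.7 kcal/mol: the gap has shrunk by 2.5 kcal/mol. Zero-point energy gives -2.2, the step to enthalpy 0.0, the step to free energy -0.6 and the last step +0.3 kcal/mol to the first reaction's barrier less the second's; a plus raises the first reaction's barrier against the second's. No other step moves the gap as far as zero-point energy does; that step leads in 57 of every 100 pairs of this kind (a hydrogen at the changing bonds in one reaction alone; both from two molecules to one) chosen as this one is, computed alike, in which one step leads at all. Zero-point energy shifts the first reaction's barrier by -1.0 and the second reaction's by +1.2 kcal/mol; the lower of the two steps is the first reaction's. O4-H4 breaks, and on the board it is the bond from the hydroxy oxygen on C11 to its hydrogen, on the left of the arrow in the reaction with the alkyne. As drawn, the first reaction starts with six bonds to hydrogen, the second with twelve. Above 2,500 cm-1 the first reaction has six modes in the two separate molecules and five at the saddle point, the second twelve and twelve; in both the first count equals the number of bonds to hydrogen atoms; in the first reaction one bond to hydrogen breaks, O4-H4, and one such mode is missing at the saddle point; in the second reaction none breaks and none is missing. Of the two zero-point steps the modes above 2,500 cm-1 give -5.6 in the first reaction and -0.1 kcal/mol in the second, the lower in the first reaction; all other modes together give +4.6 in the first and +1.3 kcal/mol in the second. In this pair, as in 67 of 100 of its kind, the lower zero-point step is that of the reaction with a hydrogen among the atoms whose bonds form or break; here every pair of the kind is counted, whichever step leads, and only the two zero-point steps are compared. The modes above 2,500 cm-1 are the stretches of the bonds to hydrogen; in the first reaction the hydrogen whose bond breaks has no such stretch at the saddle point, and that stretch's zero-point energy comes off the barrier; of the gap of 5.5 kcal/mol that the modes above 2,500 cm-1 put between the two zero-point steps, all other modes together close 3.3 kcal/mol again.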